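What the forecaster could see was the drawing of the step, the bonds that change, the level and the medium; what it could not see was any number of the calculation. The step as drawn is `CC[N:3]=[N+:6]=[N-:5].c1coc(C[C:7]#[CH:2])n1>>CC[n:3]1[n:6][n:5][c:7](Cc2ncco2)[cH:2]1`. The step drawn here, read from left to right, is a 1,3-dipolar cycloaddition of an azide to an alkyne. Partner A is `CC[N:3]=[N+:6]=[N-:5]`, which bears N3, N5 and N6, and partner B is `[CH:2]#[C:7]Cc1ncco1`, which bears C2 and C7. N3 and N5 are the two ends of the azide chain, with N6 between them, and the ethyl group stays on N3. C2 and C7 are the two carbons of the triple bond: C2 carries the terminal hydrogen and C7 carries the methylene link to the oxazole ring. Two bonds form, N3-C2 and N5-C7, and the product holds a ring of five atoms: N3, N6, N5, C7 and C2. The ethyl group and the oxazole ring stand outside that new ring.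

The forecaster reasoned that neither partner was activated. It reasoned that the methylene link would keep the oxazole ring out of conjugation with the triple bond. The forecaster thought that both partners would have to distort and that the frontier orbital gap would be large. The forecaster inferred a barrier from these costs and from the penalty of organizing two molecules. The forecaster expected N3-C2, at the terminal carbon, to be the more advanced bond. It argued that N5-C7 would trail because of the methylene-oxazole group on C7. The forecaster judged that both distances would stay well beyond those of the final ring bonds. It concluded that the azide and the triple bond would have only partly reorganized and that the transition state would be central.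

The calculation locates a saddle point with a single imaginary frequency of 418i cm-1, and the path has a single stage. How far apart are the reacting atoms there? The optimised structure has N3-C2 measuring 2.18 Å at the transition state. The forecast of 2.15 Å for N3-C2 turned out 0.03 Å too short, which counts as a hit. Next comes N5-C7 measuring 2.21 Å. The forecast of 2.30 Å for N5-C7 turned out 0.09 Å too long, which counts as a hit. The ring of the product closes with N3-C2 measuring 1.36 Å at the product end of the path and N5-C7 measuring 1.36 Å.

How far have the bonds come at the saddle point? Bond orders are Wiberg bond orders in the IAO basis and charges are IAO charges, at B3LYP-D3(BJ)/def2-SVP. The bond order of N3-C2 at the transition state, 0.28, and that of N5-C7, 0.28, are about the same. Within the partners the same structure has N3-N6 with a bond order of 1.47 at the transition state, N6-N5 with a bond order of 2.12 and C2-C7 with a bond order of 2.55. The two forming bonds have made 21% of their change in bond order on average. At the transition state, N3-C2 and N5-C7 are about equally far along. N3-C2 makes up 42% of the stretching of the two forming bonds in the imaginary mode, and N5-C7 makes up 58% of the stretching of the two forming bonds in the imaginary mode. Along the path N3-C2 and N5-C7 change together. The blind forecast that the transition state would be central does not hold: the saddle point is early.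

What does the path cost? Turning to energies, unless the sentence names something else, read every energy as free energy (harmonic, 1 atm) at ωB97M-V/def2-TZVP on geometries from B3LYP-D3(BJ)/def2-SVP in the gas phase and every barrier as measured from the complex of the two partners. Partner A has the HOMO of partner A at -7.0 eV at B3LYP-D3(BJ)/def2-SVP and the LUMO of partner A at -0.7 eV at B3LYP-D3(BJ)/def2-SVP. Partner B has the HOMO of partner B at -6.9 eV at B3LYP-D3(BJ)/def2-SVP and the LUMO of partner B at -0.3 eV at B3LYP-D3(BJ)/def2-SVP. On the frontier orbitals, the gap from the HOMO of partner A to the LUMO of partner B at B3LYP-D3(BJ)/def2-SVP, 6.7 eV, is larger than the gap from the HOMO of partner B to the LUMO of partner A at B3LYP-D3(BJ)/def2-SVP, 6.2 eV. The cost of reaching the saddle point splits into distortion and interaction: the 17.9 kcal/mol of electronic energy to distort partner A, the 7.6 kcal/mol of electronic energy to distort partner B and the electronic interaction energy of -12.1 kcal/mol between them add up to the barrier of 13.4 kcal/mol in electronic energy above the separated molecules at B3LYP-D3(BJ)/def2-SVP in the gas phase. The step as a whole comes with a reaction energy that comes to -67.5 kcal/mol between the minima at the two ends of the path, in free energy (harmonic, 1 atm) at ωB97M-V/def2-TZVP//B3LYP-D3(BJ)/def2-SVP in the gas phase. The climb itself comes out as a barrier of 25.3 kcal/mol above the complex of the two partners, in free energy (harmonic, 1 atm) at ωB97M-V/def2-TZVP//B3LYP-D3(BJ)/def2-SVP in the gas phase. The blind forecast of 28.0 kcal/mol for the barrier in free energy (harmonic, 1 atm) above the complex of the two partners at ωB97M-V/def2-TZVP//B3LYP-D3(BJ)/def2-SVP in the gas phase turned out 2.7 kcal/mol too high.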